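Start with the groups in `FC(F)(F)[C:9]#[N+:6][O-:3].Clc1cccc([C:2]#[N:8])c1>>FC(F)(F)[c:9]1[n:6][o:3][c:2](-c2cccc(Cl)c2)[n:8]1`. In the left-hand molecule, C9 carries a trifluoromethyl group and is triple-bonded to N6, and N6 carries O3, which bears the formal negative charge, while N6 bears the formal positive one. In the other molecule, C2 carries a benzene ring with chlorine in the meta position, and C2 is triple-bonded to N8, which has no substituent at all. Each reacting carbon thus holds one group, and neither nitrogen N8 nor oxygen O3 holds any.

The step drawn here, read from left to right, is a 1,3-dipolar cycloaddition of a nitrile oxide to a cyano group. Partner A is `[O-:3][N+:6]#[C:9]C(F)(F)F`, which bears O3, N6 and C9, and partner B is `[N:8]#[C:2]c1cccc(Cl)c1`, which bears C2 and N8.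

Which bonds have to change? Two bonds form, C9-N8 and O3-C2, so the product holds a ring of five atoms. As drawn, the triple bond C9-N6 ends as a double bond in that ring, and so does the triple bond N8-C2. The trifluoromethyl group and the chlorinated benzene ring stay where they are, on C9 and C2.

Does anything stop along the way, or does one saddle point lead straight from the two molecules to the ring? The path runs in one stage.

How long are the new bonds at that saddle point? The optimised structure has 1.96 Å for C9-N8 and 2.50 Å for O3-C2 at the transition state. The finished ring has C9-N8 at 1.36 Å at the product end of the path and O3-C2 at 1.35 Å.

Now for how far each bond has come: charges are IAO charges and bond orders are Wiberg bond orders in the IAO basis, at B3LYP-D3(BJ)/def2-SVP. Across the two new contacts, the calculation finds C9-N8 with a bond order of 0.35 at the transition state and O3-C2 with a bond order of 0.16. C9-N8 stands at 28% of its change in bond order, and O3-C2 stands at 14% of its change in bond order. Along the path O3-C2 lags behind C9-N8, and this structure carries a synchronicity of 0.66 at the transition state.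

What has happened meanwhile to the bonds that were there from the start? The same structure shows N6-O3 with a bond order of 1.41 at the transition state, C9-N6 with a bond order of 2.08 and N8-C2 with a bond order of 2.58.

Where between reactants and product does the saddle point lie? The transition state is early, and the two forming bonds have made 21% of their change in bond order on average at the transition state.

Which partner gives electrons to the other? The frontier orbitals come in here: the gap from the HOMO of partner A to the LUMO of partner B at B3LYP-D3(BJ)/def2-SVP, 6.4 eV, and the gap from the HOMO of partner B to the LUMO of partner A at B3LYP-D3(BJ)/def2-SVP, 6.3 eV, are about the same. The charge on each molecule answers the question directly: partner B has given up 0.08 e of charge at the transition state, and partner A has taken up 0.08 e of charge at the transition state.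

How high is the climb to this point? Here the level is ωB97M-V/def2-TZVP//B3LYP-D3(BJ)/def2-SVP in the gas phase, energies are told in enthalpy and a barrier is measured from the separated molecules, save where something else is named. The calculation gives a barrier of 13.7 kcal/mol above the separated molecules, in enthalpy at ωB97M-V/def2-TZVP//B3LYP-D3(BJ)/def2-SVP in the gas phase.

And where does the step end, once both bonds have closed the ring? The computed answer is a -62.7 kcal/mol reaction energy between the separate, relaxed molecules of the two sides, in enthalpy at ωB97M-V/def2-TZVP//B3LYP-D3(BJ)/def2-SVP in the gas phase.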